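What happens at the atoms when this azide meets this aldehyde, and what does each side of the step look like?

The groups on the reacting atoms can be read straight off the drawing: `Cc1ccc([N:8]=[N+:2]=[N-:6])cc1.C/[CH:7]=[CH:9]/C=O>>Cc1ccc([N:8]2[N:2]=[N:6][C@@H:7](C)[C@@H:9]2C=O)cc1`. As drawn, from left to right, this step is a 1,3-dipolar cycloaddition of an azide to an alkene.

On the left stands the azide `Cc1ccc([N:8]=[N+:2]=[N-:6])cc1`, a chain of three nitrogens on a benzene ring that has a methyl group para to that chain. N8 is the nitrogen bonded to the benzene ring. N2 is the middle nitrogen and carries a formal positive charge. N6 is the end nitrogen, with a formal negative charge and no substituent. Beside the azide stands the alkene `C/[CH:7]=[CH:9]/C=O`, an aldehyde of four carbons. Its double bond runs between C7 and C9. C7 carries the methyl group and one hydrogen, and C9 carries the aldehyde group and one hydrogen. These two groups lie trans across the double bond as drawn.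

On the right stands one molecule, `Cc1ccc([N:8]2[N:2]=[N:6][C@@H:7](C)[C@@H:9]2C=O)cc1`. The new bonds are these: N8-C9 forms, and N6-C7 forms. The N8-N2 bond drops to a single bond, and the C9-C7 bond drops to a single bond. The new ring has five atoms, three nitrogens and two carbons. N8 is now bonded to N2, C9 and the benzene ring, and the formal charges of the azide are gone. The aldehyde group stands on C9, next to N8, and the methyl group stands on C7, next to N6. C7 and C9 are stereocentres, each drawn with a defined configuration.

By reaction energy is meant the difference between the separate, relaxed molecules of the two sides; the comparison is of electronic energies in the gas phase; one set of geometries, optimised at B3LYP-D3(BJ)/def2-SVP, serves both levels. The reaction energy of this step is -15.2 kcal/mol at B3LYP/def2-SVP, -22.9 kcal/mol at B3LYP-D3(BJ)/def2-SVP, a shift of -7.7 kcal/mol. In this class, with 636 steps counted, the median shift is -7.5 kcal/mol, with eight of ten between -9.2 kcal/mol and -6.0 kcal/mol; among those counted, this step lies inside that span. On a further step of the class, take 7.5 kcal/mol off its reaction energy at B3LYP/def2-SVP to estimate the one at B3LYP-D3(BJ)/def2-SVP, with a margin of 1.7 kcal/mol, that span's farthest reach from its median; it is the shift's spread that the margin measures: how near either level comes to the true value is another matter. Applied to this step, the rule turns -15.2 kcal/mol into -22.7 kcal/mol (less 7.5 kcal/mol), where B3LYP-D3(BJ)/def2-SVP gives -22.9 kcal/mol, a gap of 0.2 kcal/mol, inside the margin.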